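What happens to the bonds in `CC[C@H:9]1C[N:8]1[CH3:6]>>CC[C:9]1=[N+:8]([CH2-:6])C1.[H][H]`, how high is the barrier of this step in two kinds of calculation, and what is to be allowed for on a next step of its class? Sorted by what happens to the bonds, this step stands with steps that start from one molecule, from two public data sets, recomputed alike, in which likewise a hydrogen-hydrogen bond forms, two carbon-hydrogen bonds break and a carbon-nitrogen single bond becomes a double bond. In the steps of one class the same bonds change and the same ones share an atom; the members have at most 7 non-hydrogen atoms.

H9-H6 is the one bond that has to be made, and C6-H6 and C9-H9 are the two that have to be broken. The reactant `CC[C@H:9]1C[N:8]1[CH3:6]` is an aziridine, a three-membered ring of N8, C9 and one methylene carbon. N8 carries the methyl carbon C6 as its substituent outside the ring, and C6 bears three hydrogens, H6 among them. C9 is the drawn stereocentre of the ring: it bears H9, the ethyl group, the ring methylene and N8. The two hydrogens that leave stand on different carbons, with N8 between them, and they depart as one molecule, dihydrogen `[H][H]`. The other product, `[CH2-:6][N+:8]1=[C:9](CC)C1`, is new in three places: a double bond joins C9 and N8 inside the ring, N8 bears a formal positive charge, and C6, now a methylene end with two hydrogens, bears a formal negative charge. C9 in it carries no hydrogen and is no stereocentre.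

Both barriers are electronic energies in the gas phase, counted from the minimum at the reactant end of the path, on geometries from B3LYP-D3(BJ)/def2-SVP. The barrier of this step: 82.7 kcal/mol at B3LYP/def2-SVP; 81.2 kcal/mol at B3LYP-D3(BJ)/def2-SVP; the move, -1.5 kcal/mol. The class's own record, 49 steps computed alike: a median move of -1.6 kcal/mol, eight of ten from -2.1 kcal/mol to -1.2 kcal/mol: this step lies inside that span. With the median of the class added, the barrier at B3LYP/def2-SVP met the one at B3LYP-D3(BJ)/def2-SVP within 0.5 kcal/mol in eight of ten or more of the counted steps; the same sum and allowance serve for a next step computed alike. This step's own barriers, 82.7 kcal/mol at B3LYP/def2-SVP and 81.2 kcal/mol at B3LYP-D3(BJ)/def2-SVP, differ by 1.5 kcal/mol; adding the median gives 81.1 kcal/mol and leaves 0.1 kcal/mol: within the allowance. The 49 steps counted include this step. B3LYP-D3(BJ)/def2-SVP puts this step's barrier too low: on the same geometries ωB97M-V/def2-TZVP gives 90.2 kcal/mol.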